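`C[S:2]C.CC[CH:5](CC)[Cl:9]`

Right, everyone, eyes on the two molecules before we talk about any energy. On the left you have a sulfur, S2, with a methyl group on each side of it and nothing else attached. Beside it you have a chain of five carbons whose middle carbon, C5, carries a chlorine, Cl9, and a hydrogen, and so has an ethyl group on each flank. Both molecules are neutral as drawn. Now here is the whole step: `C[S:2]C.CC[CH:5](CC)[Cl:9]>>CC[CH:5](CC)[S+:2](C)C.[Cl-:9]`.

As drawn, from left to right, this step is a bimolecular alkylation of a sulfide by an alkyl halide to a sulfonium salt.

What can you read off that drawing? The bond S2-C5 forms and the bond C5-Cl9 breaks, so one bond forms and one breaks. On the right, S2 carries three carbons and a positive charge, and Cl9 has left as a chloride anion. Two neutral molecules have become two ions.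

So what might you expect from the structures alone? The forecaster reasoned that charge should build on the way up. It also expected the two ethyl groups on C5 to make the approach of the sulfur harder. And the far end of the step? The forecaster reasoned that separating charge should be costly without a solvent. It thought that a polar solvent should stabilise both ions. It still expected the products to lie slightly above the reactants, since it judged chloride a poor leaving group and the new sulfur-carbon bond a weak one.

How high is the barrier, then? You have to fix the terms of the count first: unless something else is named, an energy here is an electronic energy at ωB97M-V/def2-TZVP on geometries from B3LYP-D3(BJ)/ma-def2-SVP (with p functions on hydrogen) in a conductor-like polarizable continuum model of acetonitrile, and a barrier is counted from the separated molecules; the geometries were optimised in that medium too. On those terms the calculation gives a barrier of 21.7 kcal/mol in electronic energy above the separated molecules at ωB97M-V/def2-TZVP//B3LYP-D3(BJ)/ma-def2-SVP (with p functions on hydrogen) in a conductor-like polarizable continuum model of acetonitrile. The blind forecast of 28.0 kcal/mol for the barrier in electronic energy above the separated molecules at ωB97M-V/def2-TZVP//B3LYP-D3(BJ)/ma-def2-SVP (with p functions on hydrogen) in a conductor-like polarizable continuum model of acetonitrile came out 6.3 kcal/mol too high.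

Where else could you start counting? The two partners can form a complex, and that complex is a starting point of its own. Counting from it, you arrive at a barrier of 24.9 kcal/mol in electronic energy above the complex of the two partners at ωB97M-V/def2-TZVP//B3LYP-D3(BJ)/ma-def2-SVP (with p functions on hydrogen) in a conductor-like polarizable continuum model of acetonitrile. How far apart do the two starting points lie? Counted from the complex of the two partners the barrier in electronic energy at B3LYP-D3(BJ)/ma-def2-SVP (with p functions on hydrogen) in a conductor-like polarizable continuum model of acetonitrile is 4.1 kcal/mol higher than counted from the separated molecules. One caution: in a basis of this size each partner borrows the other's basis functions once the two are close, which lowers the complex and the transition state by a few kcal/mol against the separated molecules (basis-set superposition).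

Now keep the structures and change the method. What does the same saddle point look like then? With the saddle point and the minima on both sides kept as optimised at B3LYP-D3(BJ)/ma-def2-SVP (with p functions on hydrogen), the barrier in electronic energy above the separated molecules in a conductor-like polarizable continuum model of acetonitrile comes to 12.2 kcal/mol at B3LYP-D3(BJ)/ma-def2-SVP (with p functions on hydrogen), 22.6 kcal/mol at M06-2X/def2-TZVP, 19.9 kcal/mol at PBE0-D3(BJ)/def2-TZVP and 21.7 kcal/mol at ωB97M-V/def2-TZVP.

One variation remains, the medium around those same geometries. How far does the barrier move once a continuum surrounds the molecules? Take the medium of the geometries to begin with: going from the gas phase to a conductor-like polarizable continuum model of acetonitrile at B3LYP-D3(BJ)/ma-def2-SVP (with p functions on hydrogen), both on the geometries optimised in a conductor-like polarizable continuum model of acetonitrile, in electronic energy, lowers the barrier, counted from the separated molecules, by 12.0 kcal/mol. The second case is this: going from the gas phase to a conductor-like polarizable continuum model of dichloromethane at B3LYP-D3(BJ)/ma-def2-SVP (with p functions on hydrogen), both on the geometries optimised in a conductor-like polarizable continuum model of acetonitrile, in electronic energy, lowers the barrier, counted from the separated molecules, by 10.6 kcal/mol. The third case completes the set: going from the gas phase to a conductor-like polarizable continuum model of water at B3LYP-D3(BJ)/ma-def2-SVP (with p functions on hydrogen), both on the geometries optimised in a conductor-like polarizable continuum model of acetonitrile, in electronic energy, lowers the barrier, counted from the separated molecules, by 12.3 kcal/mol.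

And where does the step lead? The path has a reaction energy in electronic energy between the minima at the two ends of the path at ωB97M-V/def2-TZVP//B3LYP-D3(BJ)/ma-def2-SVP (with p functions on hydrogen) in a conductor-like polarizable continuum model of acetonitrile that comes to -1.0 kcal/mol. It also has a reaction energy in electronic energy between the minima at the two ends of the path at B3LYP-D3(BJ)/ma-def2-SVP (with p functions on hydrogen) in a conductor-like polarizable continuum model of acetonitrile that comes to -5.5 kcal/mol. The two sides show a reaction energy in electronic energy between the separate, relaxed molecules of the two sides at ωB97M-V/def2-TZVP//B3LYP-D3(BJ)/ma-def2-SVP (with p functions on hydrogen) in a conductor-like polarizable continuum model of acetonitrile that comes to 0.4 kcal/mol. The blind forecast of 4.0 kcal/mol for the reaction energy in electronic energy between the separate, relaxed molecules of the two sides at ωB97M-V/def2-TZVP//B3LYP-D3(BJ)/ma-def2-SVP (with p functions on hydrogen) in a conductor-like polarizable continuum model of acetonitrile came out 3.6 kcal/mol too high.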